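Let us write the step across the board and take our time with it: `N1c2nc(N)nc(O)c2N=C([C@H]1O)[C@@](OC)([NH+:5]1CCCC1)[O-:9].c1[c:8](=[O:3])[nH:10]ccc1>>[N:5]1(CCCC1)[C@@]([OH:9])(C1[C@H](Nc2nc(N)nc(O)c2N=1)O)OC.[OH:3][c:8]1cccc[n:10]1`. The forecaster thought that the pyridone would work at both of its ends in one cyclic array. As drawn, the step is a proton relay via 2-pyridone which converts a zwitterionic tetrahedral adduct into the neutral form.

Let us read the drawing together, one atom at a time. In the substrate one carbon bears a methoxy group, O9 with its negative charge, and N5 with its positive charge and H5. In the pyridone, N10 carries H10 and C8 carries O3. Two bonds form, O9-H10 and H5-O3. Two bonds break, N5-H5 and N10-H10. O3-C8 turns into a single bond as drawn.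

We have no numbers on the board, and that is where the forecaster stood too. The forecaster reasoned that little heavy-atom motion would be needed, with O9 and N5 on one carbon. The forecaster reasoned that in the gas phase nothing would stabilise the separated charges on these neighbouring centres. That should make the adduct a high-energy species, and neutralising it should be strongly downhill. The forecaster judged the alkoxide strongly basic and the ammonium a strong acid toward the carbonyl oxygen. It concluded that the reactants should show short, strong contacts, with H10 drawn toward O9 and H5 leaning toward O3. The forecaster expected a very shallow well, and it expected the distortion of those contacts to be all that the barrier would ask for. The forecaster reasoned that these contacts would displace both protons in the reactants. For the transition state it expected O9-H10 to be partly formed and stretched. It expected N5-H5 to be lengthened only moderately from a normal ammonium bond.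

Now we bring in the calculation. Both energies and geometries are those of OrbMol v2, which is a neural network potential. Barriers start from the reactant-side minimum, in gas-phase electronic energy; in that minimum the molecules lie together as a single complex.

What does the balance of the step look like? We write down a -0.5 kcal/mol reaction energy, between the path's two minima, where the products lie together as one complex. At this level, and between these minima, the step is less downhill than the forecaster expected. And how high is the climb? This step carries a 4.2 kcal/mol barrier, and the blind guess of 3.0 kcal/mol for the barrier turned out 1.2 kcal/mol too low. The start is one located arrangement of the partners, in one conformer, which need not be the lowest.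

Let us go round the ring of moving protons, atom by atom. GFN2-xTB provided the Wiberg bond orders.

At the pyridone nitrogen we write N10-H10 measuring 1.05 Å at the start of the path beside N10-H10 at 1.35 Å in the transition structure. That bond shows an N10-H10 bond order of 0.35.

At the pyridone oxygen we put H5-O3 measuring 1.49 Å at the saddle beside an H5-O3 distance of 1.01 Å at the end of the path. The same bond carries an H5-O3 bond order of 0.19 at the transition state, and next to it we note an O3-C8 bond order of 1.39.

Now the charged nitrogen of the substrate. For N5 the board gets N5-H5 measuring 1.04 Å at the reactant end of the path. The saddle point has N5-H5 of length 1.09 Å in the transition structure. The guess of 1.15 Å for N5-H5 came out 0.06 Å too long. That bond shows an N5-H5 bond order of 0.70. N5-H5 at the saddle point, 1.09 Å, is shorter than N10-H10, 1.35 Å.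

We turn to the oxygen that bears the negative charge in the substrate. For O9 we write O9-H10 measuring 0.99 Å at the product end. The same bond has an O9-H10 bond order of 0.51 at the saddle. The saddle point has O9-H10 of length 1.15 Å in the transition state. The guess of 1.20 Å for O9-H10 lay 0.05 Å too long. The potential was built to copy ωB97M-V in def2-TZVPD. The energy of the saddle point was lowered by three tenths of a kcal/mol, to match DFT on similar steps. Zero-point energy is left out of the electronic energies, and a hydrogen moves in this step. The drawing leaves out a hydrogen bond from a hydroxyl hydrogen of the substrate to O9, present at the start.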